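`CC[C:9]1=[CH:1][CH2:5][S:6](=O)(=O)[CH2:4][CH:3]=[C:2]1C>>CC/[C:9]([CH:1]=[CH2:5])=[C:2](\C)[CH:3]=[CH2:4].O=[S:6]=O`

`CCOC(=O)[C:9]1=[CH:1][CH2:5][S:6](=O)(=O)[CH2:4][CH:3]=[C:2]1C>>CCOC(=O)/[C:9]([CH:1]=[CH2:5])=[C:2](\C)[CH:3]=[CH2:4].O=[S:6]=O`

Each of the two reactions drawn here, read from left to right, is a cheletropic loss of sulfur dioxide from a 2,7-dihydrothiepine 1,1-dioxide to a hexa-1,3,5-triene whose middle double bond is cis along the chain.

Both reactions start from a seven-membered ring that holds one sulfur atom and six carbon atoms. The sulfur, S6, carries two doubly bonded oxygens and is joined to the methylene carbons C5 and C4. From C5 the ring runs through C1, C9, C2 and C3 to C4, with double bonds drawn at C1-C9 and C2-C3 and a methyl group on C2. In each member C5-S6 and C4-S6 break, and S6 departs with its two oxygens as sulfur dioxide. No bond forms between atoms that were unbonded in the ring. C5-C1, C3-C4 and C9-C2 each rise to a double bond, and C1-C9 and C2-C3 each drop to a single bond.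

The one group that differs stands on C9. The ethyl member has an ethyl group there, joined through its methylene carbon; the ethoxycarbonyl member has an ethoxycarbonyl group, joined through its carbonyl carbon, which also carries the ethoxy oxygen. C9 neither gains nor loses a neighbour, but it is an end of both C1-C9 and C9-C2. It is separated from C5 by C1 alone and from C4 by C2 and C3. The carbon product of each member is a six-carbon chain running from C5 to C4, with the varied group on C9 and the methyl group on C2.

Both kinds of energy are computed on one set of geometries, optimised at B3LYP-D3(BJ)/def2-SVP, with the harmonic frequencies from there; either member's barrier starts from the reactant at its lowest located minimum; every barrier below is computed at B3LYP-D3(BJ)/def2-SVP in the gas phase; no lower barrier is named where the two lie within 1.0 kcal/mol; a zero-point-corrected energy holds the electronic energy and the zero-point energy of the harmonic vibrations.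

In electronic energy the barrier is 23.7 kcal/mol for the ethyl member and 22.6 kcal/mol for the ethoxycarbonyl member; between the two lies a gap of 1.1 kcal/mol, the ethoxycarbonyl member being the lower.

In the zero-point-corrected energy, the ethyl member has a barrier of 20.7 kcal/mol and the ethoxycarbonyl member one of 19.8 kcal/mol; the gap, 0.9 kcal/mol, is too close to call.

The ethyl member's barrier moves by -3.0 kcal/mol from electronic energy to the zero-point-corrected energy, the ethoxycarbonyl member's by -2.8 kcal/mol: the gap (the ethoxycarbonyl member's barrier less the ethyl member's) goes from -1.1 kcal/mol to -0.9 kcal/mol and so moves by 0.2 kcal/mol.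

Over 128 counted pairs, made of 92 reactions of this class, a barrier's move has a median size of 2.8 kcal/mol, a gap's move one of 0.1 kcal/mol, and eight of ten gaps move by no more than 0.2 kcal/mol; 67 of the pairs have a gap that is called in electronic energy: in the zero-point-corrected energy the order is kept in 62 of these, turned round in none and too close to call in 5; this pair is one of those counted.

As for a further pair of this class, the estimate of the gap in the zero-point-corrected energy is the gap in electronic energy, to within 0.2 kcal/mol in eight cases of ten; a single barrier is another matter: its median move, 2.8 kcal/mol, is at least twice the gap's, 0.1 kcal/mol; what is counted is what the change of the kind of energy does to a pair's gap, not the error of the harmonic treatment.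

This pair's gap moves by 0.2 kcal/mol, within the allowance of 0.2 kcal/mol; the order of the two is called in electronic energy and too close to call in the zero-point-corrected energy.

How often such an estimate holds was counted on some computed cases of the class; for further cases it may hold less often.

Outside that comparison, on the same geometries, the more reliable ωB97M-V/def2-TZVP gives electronic barriers of 40.8 kcal/mol for the ethyl member and 39.8 kcal/mol for the ethoxycarbonyl member.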